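`CC1(C(=O)C(F)(F)F)CC[C:7](=[O+:1][O-:4])[CH2:9]C1`

The bond H9-O4 has to be made and the bond H9-C9 has to be broken in `CC1(C(=O)C(F)(F)F)CC[C:7](=[O+:1][O-:4])[CH2:9]C1>>C[C@@]1(C(=O)C(F)(F)F)CC[C:7]([O:1][OH:4])=[CH:9]C1`. As drawn, from left to right, this step is a 1,4-shift of a hydrogen from the syn alkyl group of a carbonyl oxide to its end oxygen. The reactant is built on a six-membered carbon ring. C7 is a ring carbon joined by a double bond to O1, which bears a formal positive charge, and O1 is bonded to the end oxygen O4, which bears a formal negative charge. C9 is a ring methylene carbon directly bonded to C7, and it supplies H9. The ring carbon opposite C7 carries a methyl group and a trifluoroacetyl group, and both groups are drawn alike on the two sides of the reaction. On the product side, O4 carries the former H9 and both formal charges are gone. C9 keeps its other hydrogen. C9-C7 rises to a double bond, and C7-O1 drops to a single bond. The ring stays six-membered as drawn.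

What does it cost to carry H9 from C9 to O4, and how far does that number differ from one level of theory to another? What energy separates the two ends of the step at each level?

The reactant, the saddle point and the product were optimised at B3LYP-D3(BJ)/def2-SVP. Two other levels, M06-2X/6-311+G(d,p) and ωB97X-D/def2-SVP, enter as single points on those geometries. Unless something else is named, barriers are counted from the reactant at its lowest located minimum and given in electronic energy, in the gas phase, at B3LYP-D3(BJ)/def2-SVP. The shifts come next, one level at a time. Set against B3LYP-D3(BJ)/def2-SVP, M06-2X/6-311+G(d,p)//B3LYP-D3(BJ)/def2-SVP moves the barrier, counted from the reactant at its lowest located minimum, by 0.9 kcal/mol: the two values count as about the same; both barriers are in electronic energy in the gas phase. Set against B3LYP-D3(BJ)/def2-SVP, ωB97X-D/def2-SVP//B3LYP-D3(BJ)/def2-SVP moves the barrier, counted from the reactant at its lowest located minimum, by 0.1 kcal/mol: the two values count as about the same; both barriers are in electronic energy in the gas phase. The barriers themselves can now be set down in the same order of levels, opening with the level of the geometries. With the saddle point and the minima on both sides kept as optimised at B3LYP-D3(BJ)/def2-SVP, the barrier in electronic energy above the reactant at its lowest located minimum in the gas phase comes to 14.6 kcal/mol at B3LYP-D3(BJ)/def2-SVP, 15.5 kcal/mol at M06-2X/6-311+G(d,p) and 14.5 kcal/mol at ωB97X-D/def2-SVP.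

Now the two ends of the step, the reactant with its charged oxygen pair and the neutral product. The level of the geometries assigns the step a reaction energy of -19.2 kcal/mol at B3LYP-D3(BJ)/def2-SVP in the gas phase, in electronic energy, between the reactant and the product, each at its lowest located minimum. Next comes a reaction energy of -24.2 kcal/mol at M06-2X/6-311+G(d,p)//B3LYP-D3(BJ)/def2-SVP in the gas phase, in electronic energy, between the reactant and the product, each at its lowest located minimum. The remaining level yields a reaction energy of -20.5 kcal/mol at ωB97X-D/def2-SVP//B3LYP-D3(BJ)/def2-SVP in the gas phase, in electronic energy, between the reactant and the product, each at its lowest located minimum.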